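`Br[c:4]1[n:6][n:1][cH:11][n:7][n:5]1.[CH:10]#[CH:8]>>Br[C@@:4]12[N:6]=[N:1][C@@H:11]([N:7]=[N:5]1)[CH:8]=[CH:10]2`

`Br[c:4]1[n:6][n:1][cH:11][n:7][n:5]1.C[C:8]#[CH:10]>>C[C:8]1=[CH:10][C@:4]2(Br)[N:6]=[N:1][C@H:11]1[N:7]=[N:5]2`

One class holds both reactions shown: taken from left to right as drawn, either one is a Diels-Alder reaction of an azine with an alkyne.

The hydrogen on C8 of the hydrogen member is a methyl group in the methyl member, and that is the single change between the two. On the left-hand side of both reactions stands the same bromotetrazine, a six-membered ring of four nitrogens and two carbons. Bromine sits on C4 and hydrogen on C11. Its partner is an alkyne with C10 triple-bonded to C8: acetylene in the hydrogen member, propyne in the methyl member. On the right-hand side stands one bicyclic molecule. C4 and C11 are its bridgeheads, linked by three bridges of two atoms each: N6-N1, N5-N7 and C10-C8. The right-hand side has two bonds that the left-hand side has not, C4-C10 and C11-C8. No bond is gone outright. C4-N5, C4-N6, N7-C11 and N1-C11 drop to single bonds, N5-N7 and N6-N1 rise to double bonds, and C10-C8, triple on the left, is a double bond on the right. The methyl group stands directly on C8 on both sides, on an atom whose bonds change: C8 is one end of the alkyne on the left, and on the right it is a ring carbon bonded to C11 and C10.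

For both members the reaction energy is taken between the separate, relaxed molecules of the two sides, right-hand side less left-hand side; what is compared throughout is the electronic reaction energy in the gas phase; at neither level is a structure relaxed again: reactants and products stand as optimised at B3LYP-D3(BJ)/def2-SVP; reaction energies are ranked with their signs, the more negative being the lower, and not ranked at 1.0 kcal/mol or less apart.

For the reaction energy at B3LYP-D3(BJ)/def2-SVP the calculation returns -41.7 kcal/mol for the hydrogen member and -39.5 kcal/mol for the methyl member; the difference comes to 2.2 kcal/mol, and the lower value belongs to the hydrogen member.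

At ωB97M-V/def2-TZVP the reaction energy of the hydrogen member is -41.5 kcal/mol and that of the methyl member -40.0 kcal/mol; the hydrogen member's reaction energy is the lower of the two, by 1.5 kcal/mol.

On paper, the methyl member's reaction forwards and the hydrogen member's backwards add up to an exchange, whose energy is the methyl member's reaction energy less the hydrogen member's.

From B3LYP-D3(BJ)/def2-SVP to ωB97M-V/def2-TZVP, +0.2 kcal/mol is the shift of the hydrogen member's reaction energy and -0.5 kcal/mol that of the methyl member's; with its sign, the difference is +2.2 kcal/mol before and +1.5 kcal/mol after the change, 0.7 kcal/mol apart.

From 84 reactions of this class 100 pairs were formed and counted: the median shift of a reaction energy is 1.0 kcal/mol in size, the median change of a difference 0.9 kcal/mol; eight in ten differences change by 1.2 kcal/mol or less; a lower member is named at B3LYP-D3(BJ)/def2-SVP in 82 pairs; at ωB97M-V/def2-TZVP that member stays lower in 71, gives way in none, and the call is too close in 11; this pair was itself counted for the class.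

For one more pair from the class, estimate the difference at ωB97M-V/def2-TZVP by the one at B3LYP-D3(BJ)/def2-SVP; eight times out of ten the two lie within 1.2 kcal/mol; the lower member stays the lower in 71 of 82 pairs that can be ranked; for a single reaction energy the median shift is 1.0 kcal/mol: above a difference's 0.9 kcal/mol, yet under twice that; whether either level is right in itself, these counts do not say.

For this pair the rule is off by 0.7 kcal/mol, a miss within the 1.2 kcal/mol that covers eight pairs in ten; at B3LYP-D3(BJ)/def2-SVP as at ωB97M-V/def2-TZVP, the lower reaction energy belongs to the hydrogen member.

How often such an estimate holds was counted on some computed cases of the class; for further cases it may hold less often.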